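The bonds to be made and broken, named by their atom labels, can be read from the reaction as drawn: `C[c:5]1[n:9][cH:11][cH:2][n:8][n:4]1.COC(=O)O[CH:1]=[CH2:7]>>COC(=O)O[C@@H:1]1[C@H:2]2[CH:11]=[N:9][C@:5](C)([N:4]=[N:8]2)[CH2:7]1`. One partner, `C[c:5]1[n:9][cH:11][cH:2][n:8][n:4]1`, is a methyl-substituted triazine, a six-membered ring that runs C5, N9, C11, C2, N8, N4 and back to C5, with three ring nitrogens and three ring carbons. The other partner, `COC(=O)O[CH:1]=[CH2:7]`, is vinyl methyl carbonate, an alkene with the atoms C1 and C7. The product is `COC(=O)O[C@@H:1]1[C@H:2]2[CH:11]=[N:9][C@:5](C)([N:4]=[N:8]2)[CH2:7]1`. The step drawn here, read from left to right, is a Diels-Alder reaction of an azine with an alkene.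

Two bonds form, C5-C7 and C2-C1, and no bond breaks. C5 and C2 stand opposite each other in the triazine ring, and the new bonds tie them to the two alkene carbons: C5 is joined to the methylene end C7, and C2 is joined to C1, the alkene carbon that bears the oxygen of the carbonate. C7-C1 drops to a single bond. In the ring, C5-N4, N8-C2, C5-N9 and C11-C2 each drop to a single bond. N4-N8 and N9-C11 each rise to a double bond.

The reacting atoms carry different groups. C5 bears the methyl group and has the two nitrogens N4 and N9 as ring neighbours. C2 bears a hydrogen and has N8 and C11 as ring neighbours. C11 also bears a hydrogen and stands between C2 and N9. On the alkene, C1 bears a hydrogen and the carbonate oxygen, while C7 bears two hydrogens.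

In the product, C5 has four neighbours that are all heavy atoms: the methyl carbon, N4, N9 and C7. C5 and C2 are the bridgeheads of a bicyclic skeleton with three two-atom bridges. One bridge is N4 and N8, joined by a double bond. The second is N9 and C11, also joined by a double bond. The third is C7 and C1, joined by a single bond, and this bridge holds the carbonate group on C1. All three nitrogens of the triazine remain in the product, and the methyl and carbonate groups pass through the step unchanged.

Counted from the complex of the two partners, the energies are electronic, at B3LYP-D3(BJ)/def2-SVP in the gas phase; how far a bond has come is measured by the share made of its change in Wiberg bond order from end to end of the path. 25.6 kcal/mol is the barrier, -6.2 kcal/mol the reaction energy. At the saddle point C5-C7 measures 2.04 Å (bond order 0.45) and C2-C1 measures 2.18 Å (bond order 0.37). There the two forming bonds have come 44% of their way on the mean; in its class, 210 steps computed alike, the median is 42% and eight of ten lie between 39% and 44%: this step lies at the upper edge of that span, within a point of its end. These steps split at their median reaction energy, -7.0 kcal/mol: the more downhill half has its saddle points at a median of 41%, the other half at 43%: in this class the bonds have come less far at the saddle points of the more downhill steps; this step is of the less downhill half. Three classes, computed alike and ordered by their median reaction energies, each with that median and, behind it, the median of how far the bonds have come at its saddle points: a 1,3-dipolar cycloaddition of a nitrile sulfide to an alkyne, 205 steps: -75.4 kcal/mol, 18%; a ring closure of an alpha-diazoimine to a 1,2,3-triazole, 54 steps: -22.4 kcal/mol, 20%; this step's class, 210 steps: -7.0 kcal/mol, 42%. On a next step of this step's class allow for 3 points to either side of the class's median: eight of ten or more of its steps lie within that; less far the more downhill that next step is. For steps of this kind the more reliable ωB97M-V/def2-TZVP puts the reaction energy about 6 kcal/mol lower than B3LYP-D3(BJ)/def2-SVP does, which would make it about -12 kcal/mol for this step. At ωB97M-V/def2-TZVP the median reaction energy for this step's class would be about -13 kcal/mol in place of -7.0 kcal/mol. At ωB97M-V/def2-TZVP the median reaction energy for the 1,3-dipolar cycloaddition of a nitrile sulfide to an alkyne would be about -83 kcal/mol in place of -75.4 kcal/mol.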